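`CC(=O)[N-:7]/[N+:4](C)=[N:3]/C1CC1.Br[C:8]#[CH:6]`

Look for two new bonds as you read this reaction, N3-C8 and N7-C6: `CC(=O)[N-:7]/[N+:4](C)=[N:3]/C1CC1.Br[C:8]#[CH:6]>>CC(=O)[N:7]1[N:4](C)[N:3](C2CC2)[C:8](Br)=[CH:6]1`. The step drawn here, read from left to right, is a 1,3-dipolar cycloaddition of an azimine to an alkyne. What is the molecule on the left? It is a chain of three nitrogens: N7 carries a formal negative charge and an acetyl group, N4 in the middle carries a formal positive charge and a methyl group, and N3 carries a cyclopropyl group and is double-bonded to N4. And its partner? That is bromoacetylene, with bromine on C8, hydrogen on C6, and the triple bond C8-C6 between them. Which end of the chain meets which carbon? N3, the end with the cyclopropyl group, bonds to C8, the carbon with the bromine, and N7, the end with the acetyl group, bonds to C6, the carbon with the hydrogen. Which bonds are gone? You will find no pair of atoms in the drawing that loses its link altogether. N3-N4 drops to a single bond, and C8-C6 drops to a double bond. What stands on the right? One neutral molecule, a five-membered ring of three nitrogens and two carbons, with no formal charge on N7 or N4. Electronic energies in the gas phase are used throughout; the geometries come from B3LYP-D3(BJ)/def2-SVP and stay the same at both levels; reaction energies are differences between the separate, relaxed molecules of the two sides. This step's reaction energy reads -63.5 kcal/mol at M06-2X/def2-TZVP and -67.1 kcal/mol at ωB97M-V/def2-TZVP: a shift of -3.6 kcal/mol. Over 413 counted steps of this class, the median shift is -2.8 kcal/mol, with eight of ten between -3.7 kcal/mol and -1.8 kcal/mol; among those counted, this step lies inside that span. Given a further step of the class, take 2.8 kcal/mol off the value at M06-2X/def2-TZVP, and the result estimates its reaction energy at ωB97M-V/def2-TZVP, allowing 1.0 kcal/mol (how far the span above reaches from its median); what the margin covers is the shift's spread among the counted steps, not the error of either level. This step by the rule: -63.5 kcal/mol less 2.8 kcal/mol comes to -66.3 kcal/mol; the calculation at ωB97M-V/def2-TZVP has -67.1 kcal/mol; the difference, 0.8 kcal/mol, is inside the margin.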